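Start from the drawing alone: `O=[c:4]1[o:8][n:7][c:1](-[c:3]2ccc(Br)o2)[o:6]1>>O=[C:4]=[O:8].Brc1cc[c:3]([N:7]=[C:1]=[O:6])o1`. On the left, a five-membered ring holds C1, O6, C4, O8 and N7. C1 carries a brominated furan ring through C3, and C4 carries a carbonyl oxygen outside the ring. O8 sits between C4 and N7, and O6 sits between C4 and C1. As drawn, C3-N7 forms, while C3-C1, N7-O8 and C4-O6 break. C4 leaves with O8 and its carbonyl oxygen as carbon dioxide, and C1 ends bonded to O6 and N7. As drawn, from left to right, this step is a loss of carbon dioxide from a dioxazolone to an isocyanate (the Lossen type).

What could one foresee from these structures alone? The forecaster reasoned that the weak N7-O8 would stretch first. It thought that a lone pair on O6 would assist that stretch. C4-O6 should then give way as carbon dioxide departs. The forecaster argued that the furyl group could migrate from C1 to N7 only once N7-O8 had essentially gone. It concluded that C3-N7 would trail C4-O6. The forecaster pictured one transition state given over to ring opening and loss of carbon dioxide, and it reasoned that the furyl shift would come on the far side. The path would then run in two stages, and the transition state should sit roughly midway. The forecaster judged that a rigid ring would give up carbon dioxide only when heated.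

All of that needs testing. Here the level is B3LYP-D3(BJ)/def2-SVP in the gas phase, energies are told in electronic energy and a barrier is measured from the minimum at the reactant end of the path, save where something else is named. By bond order is meant the Wiberg bond order in the IAO basis.

What do C3-N7, C3-C1, N7-O8 and C4-O6 look like near the start of the stretch? 1% into the stretch of the path in which the bonds change, the electronic energy at B3LYP-D3(BJ)/def2-SVP in the gas phase stands at 9.9 kcal/mol above the minimum at the reactant end of the path; C3-N7 is 2.35 Å long (bond order 0.02), C3-C1 is 1.48 Å long (1.01), N7-O8 is 1.46 Å long (0.96), C4-O6 is 1.49 Å long (0.85).

Where in that stretch does one find the transition state? The transition state lies at 32% of the stretch of the path in which the bonds change. How far have the four bonds moved there? The blind forecast that the transition state would be central holds: the four forming and breaking bonds have made 43% of their change in bond order at the transition state, on average: by that measure (under 40% early, over 60% late) it is central; where it lies on the way, in per cent of the stretch, is another measure. Does C3-C1 stand apart from C3-N7 at that saddle point? C3-C1 and C3-N7 are about equally far along at the transition state. And N7-O8 against C3-C1? At the transition state, N7-O8 is further along than C3-C1.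

How tall is the saddle point? The calculation gives a 42.8 kcal/mol barrier above the minimum at the reactant end of the path, in electronic energy at ωB97M-V/def2-TZVP//B3LYP-D3(BJ)/def2-SVP in the gas phase. The path itself carries a 39.3 kcal/mol barrier above the minimum at the reactant end of the path, in electronic energy at B3LYP-D3(BJ)/def2-SVP in the gas phase. The blind forecast of 35.0 kcal/mol for the barrier in electronic energy above the minimum at the reactant end of the path at B3LYP-D3(BJ)/def2-SVP in the gas phase turned out 4.3 kcal/mol too low.

Do the bonds change in concert, or one after the other? The blind forecast that the path would run in two stages does not hold: along the path the bonds change in one stage. Which of C3-N7 and C4-O6 moves first? The forecast that C4-O6 would change before C3-N7 along the path holds: along the path C3-N7 lags behind C4-O6. Bond by bond, where does each reach the midpoint of its change? C4-O6 has made half of its change by 19% of the stretch of the path in which the bonds change, and N7-O8 has made half of its change by 26% of that stretch. By that measure, the forecast that N7-O8 would change before C4-O6 does not hold. C3-N7 has made half of its change by 53% of that stretch, and C3-C1 has made half of its change by 65% of that stretch.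

What has become of C3-N7 and C3-C1 further on? 76% into the stretch of the path in which the bonds change, the electronic energy at B3LYP-D3(BJ)/def2-SVP in the gas phase stands at 0.6 kcal/mol below the minimum at the reactant end of the path; C3-N7 is 1.47 Å long (bond order 0.88), C3-C1 is 1.73 Å long (0.34), N7-O8 is 2.58 Å long (0.00), C4-O6 is 2.47 Å long (0.02).

The point at 76% of that stretch is not the path's end: its energy stands 48.2 kcal/mol above the minimum at the product end of the path. The calculation sets the step at a -48.8 kcal/mol reaction energy between the minima at the two ends of the path, in electronic energy at B3LYP-D3(BJ)/def2-SVP in the gas phase.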